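Let us start with what stands on the board. The first partner is `CC(=O)[CH:2]=[N+:8]=[N-:4]`. Its carbon C2 carries one hydrogen and an acetyl group, and it is bonded to N8, which in turn is bonded to the end nitrogen N4. As drawn, N8 has the formal positive charge and N4 the formal negative charge, and N4 bears no substituent. The second partner is `CC(C)(C)C[C:3]#[CH:6]`. Its triple bond joins C3 and C6: C3 carries a neopentyl group, while C6 carries only a hydrogen.

The two ends of the first partner, C2 and N4, must each find an end of the triple bond, and there are two ways of arranging that. One way is `CC(=O)[CH:2]=[N+:8]=[N-:4].CC(C)(C)C[C:3]#[CH:6]>>CC(=O)[C@@H:2]1[N:8]=[N:4][C:3](CC(C)(C)C)=[CH:6]1`. It forms C2-C6 and N4-C3, with the substituted carbon C3 bonded to nitrogen, and we call it the substituted carbon at nitrogen path. The other way is `CC(=O)[CH:2]=[N+:8]=[N-:4].CC(C)(C)C[C:3]#[CH:6]>>CC(=O)[C@H:2]1[N:8]=[N:4][CH:6]=[C:3]1CC(C)(C)C`. It forms C2-C3 and N4-C6, with C3 bonded to carbon, and we call it the substituted carbon at carbon path. Two bonds form on each path, and each drawn product has a ring of five atoms. On either path C2-N8 drops to a single bond, and the triple bond between C3 and C6 is left as a double bond in that ring.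

What would we guess from these drawings alone? The forecaster reasoned that C2 would interact most strongly of the two ends and that it would pair best with the exposed, unsubstituted C6. The forecaster thought that forming C2-C3 would bring the neopentyl group right next to the acetyl group on C2. It reasoned that the other pairing would set the neopentyl group beside an unsubstituted nitrogen, and that this would cost little. The forecaster expected that the substituted carbon at nitrogen path would have the lower barrier.

Unless something else is named, barriers are counted from the separated molecules and given in electronic energy, in the gas phase, at ωB97M-V/def2-TZVP//B3LYP-D3(BJ)/def2-SVP. On the two barriers: the blind forecast that the substituted carbon at nitrogen path would have the lower barrier does not hold: the barrier in electronic energy above the separated molecules at ωB97M-V/def2-TZVP//B3LYP-D3(BJ)/def2-SVP in the gas phase on the substituted carbon at carbon path, 18.7 kcal/mol, and that on the substituted carbon at nitrogen path, 18.4 kcal/mol, are about the same. Set down as a plain gap, the barrier in electronic energy above the separated molecules at ωB97M-V/def2-TZVP//B3LYP-D3(BJ)/def2-SVP in the gas phase of the substituted carbon at nitrogen path and that of the substituted carbon at carbon path lie 0.3 kcal/mol apart, which counts as about the same. The substituted carbon at nitrogen path and the substituted carbon at carbon path lie too close to name a winner.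

Now we walk along each path to its saddle point. In both optimised transition states the reacting atoms form a ring of five atoms, and both are s-trans: the carbonyl group on C2 has its oxygen on the side of its bond to C2 away from the double bond C2-N8.

Charges are IAO charges and bond orders are Wiberg bond orders in the IAO basis, at B3LYP-D3(BJ)/def2-SVP. Where along the path do the two saddle points sit? The transition state is early in both paths. And what do they share beyond that? The two paths are about the same in the mean share of their change in bond order that the two forming bonds have made and the charge on C2, all at the transition state.

Our attention can go to what differs, and the first thing to ask about is the balance between the two forming bonds of each path. The synchronicity at the transition state of the substituted carbon at nitrogen path, 0.88, is smaller than that at the transition state of the substituted carbon at carbon path, 0.99. Taking the forming bonds by label, at the transition state of the substituted carbon at carbon path, N4-C6 and C2-C3 are about equally far along.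

Next we write the charges on the alkyne carbons and the end nitrogen in two lines, one under the other. In the top line we put -0.08 e on N4 at the transition state of the substituted carbon at nitrogen path, -0.25 e on C6 and -0.05 e on C3. Beneath it we put -0.06 e on N4 at the transition state of the substituted carbon at carbon path, -0.03 e on C3 and -0.25 e on C6.

We still have the far end of each path to look at, the two ring products. The reaction energy in electronic energy between the separate, relaxed molecules of the two sides at ωB97M-V/def2-TZVP//B3LYP-D3(BJ)/def2-SVP in the gas phase on the substituted carbon at carbon path, -48.5 kcal/mol, and that on the substituted carbon at nitrogen path, -48.6 kcal/mol, are about the same.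

One comparison remains to go on the board beside the first: the barrier in electronic energy above the separated molecules at B3LYP-D3(BJ)/def2-SVP in the gas phase on the substituted carbon at carbon path, 14.0 kcal/mol, and that on the substituted carbon at nitrogen path, 15.0 kcal/mol, are about the same.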